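How high is the climb that builds a ring from a nitrile sulfide and an imine, and where does that climb end?

The step as drawn is `COC(=O)[C:7]#[N+:3][S-:6].C/[CH:2]=[N:9]/C>>COC(=O)[C:7]1=[N:3][S:6][N:9](C)[C@@H:2]1C`. The step drawn here, read from left to right, is a 1,3-dipolar cycloaddition of a nitrile sulfide to an imine. This way round is one of two ways in which these two partners could add; calculation alone does not settle which way such partners take in an experiment.

Partner A is `COC(=O)[C:7]#[N+:3][S-:6]`, which bears N3, S6 and C7, and partner B is `C/[CH:2]=[N:9]/C`, which bears C2 and N9. Partner A carries the ester group on C7, a formal positive charge on N3 and a formal negative charge on S6. Partner B bears a methyl group on C2 and another on N9. The product holds a five-membered ring. In the product, S6 is joined to N3 and N9, and neither N3 nor S6 bears a formal charge.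

Which bonds have to change? Two bonds form, C7-C2 and S6-N9, and no bond breaks. C7-N3 is drawn triple on the left and double on the right, and C2-N9 drops to a single bond.

How close are the atoms of the new bonds at the saddle point? The optimised structure has a single imaginary frequency of 375i cm-1 and lengths of 2.10 Å for C7-C2 and 2.60 Å for S6-N9 at the transition state. For scale, the path ends with a C7-C2 distance of 1.54 Å at the product end of the path and an S6-N9 distance of 1.75 Å.

By bond order is meant the Wiberg bond order in the IAO basis, at B3LYP-D3(BJ)/def2-SVP. How far has each new bond come? C7-C2 stands at 37% of its change in bond order at the transition state, and S6-N9 stands at 28% of its change in bond order. The two bonds drawn as multiple bonds in the partners carry a bond order of 2.01 for C7-N3 and a bond order of 1.59 for C2-N9. Where, then, does this point lie between the two ends? The saddle point is early.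

Does the path pass through an intermediate, or do the bonds change in a single sweep? Along the path the bonds change in one stage. The calculation also puts a synchronicity of 0.86 at the transition state on this structure.

Which partner gives electrons? Each partner could offer its highest occupied orbital to the other. The gap from the HOMO of partner B to the LUMO of partner A at B3LYP-D3(BJ)/def2-SVP, 4.3 eV, is smaller than the gap from the HOMO of partner A to the LUMO of partner B at B3LYP-D3(BJ)/def2-SVP, 6.6 eV.

Now the height of the climb. Here, unless something else is named, an energy here is an electronic energy at ωB97M-V/def2-TZVP on geometries from B3LYP-D3(BJ)/def2-SVP in the gas phase and a barrier is counted from the complex of the two partners. The calculation arrives at a 16.9 kcal/mol barrier at ωB97M-V/def2-TZVP//B3LYP-D3(BJ)/def2-SVP in the gas phase, in electronic energy, above the complex of the two partners.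

What does it cost to bend each partner into shape? The electronic distortion energy of partner B at B3LYP-D3(BJ)/def2-SVP in the gas phase, 8.5 kcal/mol, is smaller than that of partner A, 19.4 kcal/mol.

Where does the step end? Beyond the saddle point comes a reaction energy of -39.5 kcal/mol at ωB97M-V/def2-TZVP//B3LYP-D3(BJ)/def2-SVP in the gas phase, in electronic energy, between the minima at the two ends of the path.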